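In the step `COC(OC)[C:3]1=[CH:9][C:7](=O)[C@H:2]1C>>COC(OC)/[C:3]([CH:9]=[C:7]=O)=[CH:2]/C`, the one bond to break is C7-C2, and no bond forms between atoms that were unconnected. The other changes are shifts of order among the remaining ring atoms. C9-C3 drops to a single bond, C7-C9 rises to a double bond, and C3-C2 rises to a double bond. C7 keeps its oxygen, and C9, C7 and that oxygen end as a ketene unit. The dimethyl acetal carbon stays on C3, and the methyl group stays on C2. The reactant holds a four-membered ring; the product holds none.

The step drawn here, read from left to right, is an electrocyclic ring opening of a cyclobutenone to a vinylketene.

How high is the saddle point on this path? Is that height one number, and how far does it move with the kind of energy, the level of theory and the medium?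

Barriers are counted from the reactant at its lowest located minimum; unless something else is named they are given in electronic energy, in the gas phase, at ωB97M-V/def2-TZVP//B3LYP-D3(BJ)/def2-SVP. Counted in this way, the step has a barrier in electronic energy above the reactant at its lowest located minimum at ωB97M-V/def2-TZVP//B3LYP-D3(BJ)/def2-SVP in the gas phase that comes to 31.6 kcal/mol. The next kind of energy brings a barrier in electronic energy with zero-point energy above the reactant at its lowest located minimum at ωB97M-V/def2-TZVP//B3LYP-D3(BJ)/def2-SVP in the gas phase that comes to 30.0 kcal/mol. Then comes a barrier in enthalpy above the reactant at its lowest located minimum at ωB97M-V/def2-TZVP//B3LYP-D3(BJ)/def2-SVP in the gas phase that comes to 30.0 kcal/mol. Beyond that stands a barrier in free energy (harmonic, 1 atm) above the reactant at its lowest located minimum at ωB97M-V/def2-TZVP//B3LYP-D3(BJ)/def2-SVP in the gas phase that comes to 30.1 kcal/mol.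

The treatment of low modes after Grimme gives each vibration an entropy between that of a harmonic oscillator and that of a free rotor, closer to the rotor the softer the vibration, while zero-point energy and enthalpy stay harmonic. Applied to this saddle point and its reactant, that treatment gives a barrier in free energy (low modes after Grimme, 1 atm) above the reactant at its lowest located minimum at ωB97M-V/def2-TZVP//B3LYP-D3(BJ)/def2-SVP in the gas phase that comes to 30.1 kcal/mol. The standard state is the last variable of this kind: the step shows a barrier in free energy (harmonic, 1 M) above the reactant at its lowest located minimum at ωB97M-V/def2-TZVP//B3LYP-D3(BJ)/def2-SVP in the gas phase that comes to 30.1 kcal/mol, and with the low modes treated as above it shows a barrier in free energy (low modes after Grimme, 1 M) above the reactant at its lowest located minimum at ωB97M-V/def2-TZVP//B3LYP-D3(BJ)/def2-SVP in the gas phase that comes to 30.1 kcal/mol. Shifts on the geometries' own level place these kinds beside the bare electronic energy. At B3LYP-D3(BJ)/def2-SVP in the gas phase, electronic energy with zero-point energy in place of electronic energy lowers the barrier, counted from the reactant at its lowest located minimum, by 1.6 kcal/mol. At B3LYP-D3(BJ)/def2-SVP in the gas phase, free energy (low modes after Grimme, 1 atm) in place of electronic energy lowers the barrier, counted from the reactant at its lowest located minimum, by 1.5 kcal/mol.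

The same geometries also carry other levels. On the geometries optimised at B3LYP-D3(BJ)/def2-SVP, the saddle point's and those of the minima on both sides, the barrier in electronic energy above the reactant at its lowest located minimum in the gas phase comes to 28.5 kcal/mol at B3LYP-D3(BJ)/def2-SVP, 31.1 kcal/mol at PBE0-D3(BJ)/def2-SVP, 33.6 kcal/mol at ωB97X-D/def2-SVP and 31.6 kcal/mol at ωB97M-V/def2-TZVP. Set against the level of the geometries, from B3LYP-D3(BJ)/def2-SVP to PBE0-D3(BJ)/def2-SVP//B3LYP-D3(BJ)/def2-SVP the barrier, counted from the reactant at its lowest located minimum, rises by 2.6 kcal/mol; both barriers are in electronic energy in the gas phase. A second such comparison has the same starting level: from B3LYP-D3(BJ)/def2-SVP to ωB97X-D/def2-SVP//B3LYP-D3(BJ)/def2-SVP the barrier, counted from the reactant at its lowest located minimum, rises by 5.1 kcal/mol; both barriers are in electronic energy in the gas phase.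

The medium is the last setting to change. For the first solvent, going from the gas phase to a conductor-like polarizable continuum model of toluene at B3LYP-D3(BJ)/def2-SVP, in electronic energy, moves the barrier, counted from the reactant at its lowest located minimum, by 0.9 kcal/mol, which counts as about the same, and going from the gas phase to the SMD (solvation model based on density) continuum model of toluene at B3LYP-D3(BJ)/def2-SVP, in electronic energy, raises the barrier, counted from the reactant at its lowest located minimum, by 1.1 kcal/mol. For the second solvent, going from the gas phase to a conductor-like polarizable continuum model of acetonitrile at B3LYP-D3(BJ)/def2-SVP, in electronic energy, raises the barrier, counted from the reactant at its lowest located minimum, by 1.5 kcal/mol, and going from the gas phase to the SMD (solvation model based on density) continuum model of acetonitrile at B3LYP-D3(BJ)/def2-SVP, in electronic energy, raises the barrier, counted from the reactant at its lowest located minimum, by 1.7 kcal/mol.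

The path has a reaction energy of -5.1 kcal/mol in electronic energy between the minima at the two ends of the path at B3LYP-D3(BJ)/def2-SVP in the gas phase. It also has a reaction energy of -2.4 kcal/mol in electronic energy between the minima at the two ends of the path at ωB97M-V/def2-TZVP//B3LYP-D3(BJ)/def2-SVP in the gas phase.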